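Question: which bonds change in the step `O=[S:6]1(=O)[CH2:1][CH:3]=[CH:9][C:10](c2ccoc2)=[CH:5][CH2:4]1>>O=[S:6]=O.c1cc(/[C:10](=[CH:9]/[CH:3]=[CH2:1])[CH:5]=[CH2:4])co1`, and what separates its two sides?

Two bonds have to break, C1-S6 and C4-S6, and no new bond joins atoms that were unbonded in the reactant. The step drawn here, read from left to right, is a cheletropic loss of sulfur dioxide from a 2,7-dihydrothiepine 1,1-dioxide to a hexa-1,3,5-triene whose middle double bond is cis along the chain. The reactant is a seven-membered ring of six carbons and one sulfur atom. S6 bears two oxygens and is bonded in the ring to C1 and C4, both methylene carbons with no substituent. The one substituent on the carbon skeleton is a furan ring on C10, attached through a furan carbon that is not next to the furan oxygen. One carbon, C5, lies between C4 and C10 along the ring, and two, C3 and C9, lie between C1 and C10, so C1-S6 and C4-S6 differ as drawn. On the product side stand two molecules. One is sulfur dioxide, S6 with its two oxygens, bonded to no carbon. The other is an open chain of six carbons, running C1, C3, C9, C10, C5, C4. Along that chain C1-C3, C9-C10 and C5-C4 each rise to a double bond, while C3-C9 and C10-C5 each drop to a single bond.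

The geometries, the harmonic frequencies and the energies all come from one level, B3LYP-D3(BJ)/def2-SVP in the gas phase; each reaction energy is the difference between the separate, relaxed molecules of the two sides: what the product side has, less what the reactant side has; the class is one in which one molecule becomes two; each species counts as an ideal gas at 1 atm, 298.15 K. This step's reaction energy is 14.2 kcal/mol in electronic energy and -3.6 kcal/mol in free energy: a correction of -17.8 kcal/mol. -15.0 kcal/mol is the entropy term by itself: splitting one molecule into two trades vibration for translation and rotation; the rest of the correction, -2.8 kcal/mol, is zero-point energy and thermal enthalpy. Class aside, over 8,144 computed steps in which one molecule becomes two, none larger than 24 non-hydrogen atoms, the corrections have their median at -15.1 kcal/mol; -17.1 kcal/mol to -13.3 kcal/mol holds four in five; for a step whose class is not counted, that gives: electronic reaction energy less 15.1 kcal/mol, margin 2.0 kcal/mol. The margin is too narrow for some kinds of splitting, though, which take off about 18 kcal/mol. Within the class, over 137 counted steps, the correction has its median at -18.0 kcal/mol; -18.7 kcal/mol to -17.6 kcal/mol holds four of five; the step told here stands inside that range. The reaction energy in free energy of a further step of this class is estimated by its electronic reaction energy less 18.0 kcal/mol, the margin being 0.7 kcal/mol, that range's farthest reach from its median; it is the correction's spread that the margin measures: how accurate the reaction energy is at this level is another matter. The coarser rule, worked on this step, gives -0.9 kcal/mol where the calculation has -3.6 kcal/mol: 2.7 kcal/mol apart, outside the coarser rule's margin of 2.0 kcal/mol. The class's rule on this step: 14.2 kcal/mol less 18.0 kcal/mol gives -3.8 kcal/mol, 0.2 kcal/mol from the computed -3.6 kcal/mol, inside the class's margin of 0.7 kcal/mol; on this step the class's rule is the closer of the two. B3LYP-D3(BJ)/def2-SVP puts this step's electronic reaction energy too low: on the same geometries ωB97M-V/def2-TZVP gives +22.0 kcal/mol. In free energy that makes +4.2 kcal/mol, which is uphill, not downhill.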